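The question is how high the barrier of this step stands, and how far that number depends on the way it is counted.

In `CN(C)C(=O)[C:4]([CH:5]=[CH2:3])=[CH2:8].FC(F)[CH:2]=[O:1]>>CN(C)C(=O)[C:4]1=[CH:5][CH2:3][C@H:2](C(F)F)[O:1][CH2:8]1` the dimethylamide group sits on C4, which is bonded to the methylene end C8 and to C5, and C5 is doubly bonded to the methylene end C3. The difluoromethyl group sits on the aldehyde carbon C2, which is doubly bonded to O1. The step drawn here, read from left to right, is a hetero-Diels-Alder reaction of a diene with a heterodienophile. Two bonds form, C3-C2 and C8-O1. C5-C4 rises to a double bond, while C3-C5, C4-C8 and C2-O1 each drop to a single bond. The product ring has six atoms.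

The forecaster reasoned that the amide group on C4 would leave the diene a rather poor nucleophilic partner. It thought that the difluoromethyl group would make C2 quite electrophilic. The forecaster judged the barrier from this pairing of a poor diene with an activated aldehyde. The forecaster argued that a strong carbon-oxygen sigma bond would replace the carbonyl pi bond. It expected a clearly exothermic reaction, though less so than an all-carbon case because the aldehyde pi bond should itself be strong.

For the numbers, here the level is ωB97M-V/def2-TZVP//B3LYP-D3(BJ)/def2-SVP in the gas phase, energies are told in electronic energy and a barrier is measured from the separated molecules, save where something else is named. The calculation arrives at a barrier that comes to 15.2 kcal/mol in electronic energy above the separated molecules at ωB97M-V/def2-TZVP//B3LYP-D3(BJ)/def2-SVP in the gas phase. The blind forecast of 22.0 kcal/mol for the barrier in electronic energy above the separated molecules at ωB97M-V/def2-TZVP//B3LYP-D3(BJ)/def2-SVP in the gas phase proved 6.8 kcal/mol too high.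

The next matter is the starting point of the count. The same saddle point also has a barrier that comes to 18.1 kcal/mol in electronic energy above the complex of the two partners at ωB97M-V/def2-TZVP//B3LYP-D3(BJ)/def2-SVP in the gas phase. The complex is a starting point of its own, the minimum at the reactant end of the path. Counted from the complex of the two partners the barrier in electronic energy at B3LYP-D3(BJ)/def2-SVP in the gas phase is 7.5 kcal/mol higher than counted from the separated molecules. The depth of the complex is no sharp number here: in a double-zeta basis close partners borrow each other's basis functions, and that lowers both the complex and the transition state by a few kcal/mol against the separated molecules.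

The level of theory comes next. With the saddle point and the minima on both sides kept as optimised at B3LYP-D3(BJ)/def2-SVP, the barrier in electronic energy above the separated molecules in the gas phase comes to 6.8 kcal/mol at B3LYP-D3(BJ)/def2-SVP, 10.8 kcal/mol at PBE0-D3(BJ)/def2-TZVP, 14.9 kcal/mol at ωB97X-D/6-311+G(d,p) and 15.2 kcal/mol at ωB97M-V/def2-TZVP. Taken step by step, from B3LYP-D3(BJ)/def2-SVP to PBE0-D3(BJ)/def2-TZVP//B3LYP-D3(BJ)/def2-SVP the barrier, counted from the separated molecules, rises by 4.0 kcal/mol; both barriers are in electronic energy in the gas phase. In the same comparison, from B3LYP-D3(BJ)/def2-SVP to ωB97X-D/6-311+G(d,p)//B3LYP-D3(BJ)/def2-SVP the barrier, counted from the separated molecules, rises by 8.1 kcal/mol; both barriers are in electronic energy in the gas phase.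

Continuum models of the medium come last among the settings. At B3LYP-D3(BJ)/def2-SVP, in electronic energy, a conductor-like polarizable continuum model of acetonitrile in place of the gas phase raises the barrier, counted from the separated molecules, by 1.3 kcal/mol, and at B3LYP-D3(BJ)/def2-SVP, in electronic energy, the SMD (solvation model based on density) continuum model of acetonitrile in place of the gas phase moves the barrier, counted from the separated molecules, by 0.5 kcal/mol: the two values count as about the same. At B3LYP-D3(BJ)/def2-SVP, in electronic energy, a conductor-like polarizable continuum model of toluene in place of the gas phase moves the barrier, counted from the separated molecules, by 0.7 kcal/mol: the two values count as about the same, and at B3LYP-D3(BJ)/def2-SVP, in electronic energy, the SMD (solvation model based on density) continuum model of toluene in place of the gas phase moves the barrier, counted from the separated molecules, by 0.2 kcal/mol: the two values count as about the same.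

What remains is where the step leads. The path ends with a reaction energy that comes to -26.4 kcal/mol in electronic energy between the minima at the two ends of the path at B3LYP-D3(BJ)/def2-SVP in the gas phase. Its counterpart is a reaction energy that comes to -28.8 kcal/mol in electronic energy between the minima at the two ends of the path at ωB97M-V/def2-TZVP//B3LYP-D3(BJ)/def2-SVP in the gas phase. The step also has a reaction energy that comes to -35.7 kcal/mol in electronic energy between the separate, relaxed molecules of the two sides at ωB97M-V/def2-TZVP//B3LYP-D3(BJ)/def2-SVP in the gas phase. The blind forecast of -21.0 kcal/mol for the reaction energy in electronic energy between the separate, relaxed molecules of the two sides at ωB97M-V/def2-TZVP//B3LYP-D3(BJ)/def2-SVP in the gas phase proved 14.7 kcal/mol too high.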